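`C1CC(/[CH:8]=[CH:9]/[O:1][CH2:3][CH:2]=[CH2:7])C1`

The atoms at which bonds change in this rearrangement are six, and at the transition state they close a ring of six atoms: O1, C3, C2, C7, C8 and C9, in the shape that the calculation assigns as a boat. The reactant is `C1CC(/[CH:8]=[CH:9]/[O:1][CH2:3][CH:2]=[CH2:7])C1`, an allyl vinyl ether in which the vinyl carbon C8 carries a cyclobutyl group. The product is `C1CC([C@H:8]([CH2:7][CH:2]=[CH2:3])[CH:9]=[O:1])C1`, an aldehyde with the allyl group now attached to C8. The whole change is `C1CC(/[CH:8]=[CH:9]/[O:1][CH2:3][CH:2]=[CH2:7])C1>>C1CC([C@H:8]([CH2:7][CH:2]=[CH2:3])[CH:9]=[O:1])C1`.

Reading the two structures side by side gives the list of events. C8-C7 forms, and it joins the two ends of the chain of six. O1-C3 breaks, which frees the allyl fragment from oxygen. Around these two events the multiple bonds move by one position. C9-O1 rises to a double bond, and the aldehyde carbonyl group appears. C3-C2 rises to a double bond as well. C8-C9 drops to a single bond, and C2-C7 drops to a single bond. The cyclobutane ring of four carbons stays as drawn on both sides.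

The drawn structures leave several things open. Where along the path does the transition state lie? How high is it? Do the making of one bond and the breaking of the other go together, or one after the other? Two conventions are needed for the discussion of these points: bond orders are Wiberg bond orders in the IAO basis, and the level is B3LYP-D3(BJ)/def2-SVP in the gas phase and the energies are given in electronic energy, unless something else is named; a barrier is counted from the minimum at the reactant end of the path.

The place to look at is the top of the profile, and there the two bonds that join the allyl fragment to the rest of the molecule are of interest. In the calculation, at 38% of the stretch of the path in which the bonds change the electronic energy at B3LYP-D3(BJ)/def2-SVP in the gas phase is 30.1 kcal/mol above the minimum at the reactant end of the path, with C8-C7 at 2.45 Å (bond order 0.27), O1-C3 at 2.00 Å (0.37). This point is the saddle point itself: the transition state lies at 38% of the stretch of the path in which the bonds change. The climb along the path comes out as a barrier of 30.1 kcal/mol in electronic energy above the minimum at the reactant end of the path at B3LYP-D3(BJ)/def2-SVP in the gas phase. A single-point evaluation on the same geometries returns a barrier of 36.4 kcal/mol in electronic energy above the minimum at the reactant end of the path at ωB97M-V/def2-TZVP//B3LYP-D3(BJ)/def2-SVP in the gas phase.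

On the question of sequence the computed bond orders allow a definite statement: along the path O1-C3 changes before C8-C7. As to the form of the profile, the path has a single stage.

What remains is the product end, where the same two distances are again the things to inspect, now with the carbon chain joined at C8 and the oxygen atom parted from the allyl fragment. Close to the end of the stretch, at 99% of the stretch of the path in which the bonds change the electronic energy at B3LYP-D3(BJ)/def2-SVP in the gas phase is 1.5 kcal/mol above the minimum at the reactant end of the path, with C8-C7 at 1.68 Å (bond order 0.90), O1-C3 at 2.54 Å (0.02).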